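`[CH3:5][C:4]([NH:2][c:1]1cc2c(cc1Sc1ccc(cc1F)F)C(CC2)=O)=[O:3]` Begin at the ketone oxygen of the five-membered ring and walk past its methylene groups to the fused benzene ring. Round that ring you reach C1, whose neighbour carries a sulfur linked to a fluorinated phenyl ring. C1 holds N2, and N2 holds H2 and the carbonyl carbon C4, which carries O3 and the methyl C5. You asked about the bond C4-N2. The step is a rotation about the carbon-nitrogen bond in an N-aryl amide. The figures below have a single origin. The neural network potential OrbMol v2 supplied the structures and energies. A forecast came first, made from the drawing alone.

The forecaster read C4-N2 as an amide bond whose partial double bond had to break as the nitrogen lone pair left the carbonyl. The start looked like the ordinary extended secondary amide, with the ring lying almost flat, a ring hydrogen touching O3 and H2 leaning toward the sulfur for a weak contact. The end, the forecaster reasoned, set H2 beside O3 and pushed the aryl ring against C5, forcing the ring out of the amide plane and losing those contacts, and so it had to lie above the start. The barrier looked lower than in a simple alkyl amide, because the aryl ring, helped by the ketone, competed for the lone pair and weakened the starting bond, and an isolated molecule had no surroundings to support its polar ground state. Losing the sulfur contact at the saddle added a little back. At the saddle the forecaster pictured the lone pair perpendicular to the carbonyl system, with C4-N2 stretched almost to a single bond and the nitrogen pyramidalised.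

Here is what the calculation found. The zero is the starting minimum, with gas-phase electronic energy. The turn demands a climb of 14.8 kcal/mol to the saddle point. The path started from one starting conformer. The guess for the barrier, 16.0 kcal/mol, lay 1.2 kcal/mol too high. Counted from the start, the final form is 4.8 kcal/mol higher, which leaves a barrier of 10.0 kcal/mol for the way back. For end minus start the guess was 4.0 kcal/mol, 0.8 kcal/mol too low.

Now the geometry. C1 and H2 trade places: C1 is on the side of O3 in the starting form, H2 in the final form. The torsion angle O3-C4-N2-H2 is about 180° in the starting form, 108° at the top of the barrier and about 15° in the final form. The dihedral angle O3-C4-N2-C1 goes from about -5° through -111° at the top of the barrier to about 175°. N2-C1 turns as well on the way. At the top of the barrier C1 and H2 straddle the carbonyl plane and lean away from O3. C4-N2 passes from 1.38 Å in the starting form to 1.45 Å at the top of the barrier and to 1.39 Å in the final form. The guess for the axis at the saddle point, 1.44 Å, came out 0.01 Å too short. The angle sum at N2 goes from 360° in the starting form to about 350° at the top of the barrier and to 356° in the final form. At the top of the barrier C4-O3 measures 1.20 Å; it is 1.21 Å in the starting form and 1.21 Å in the final form. At the top of the barrier C4-C5 is 1.50 Å; it is 1.51 Å in the starting form and 1.51 Å in the final form. Only one of the two paths over the top was followed. Every figure above traces back to a single reference method. The potential imitates ωB97M-V/def2-TZVPD.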